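`Fc1ccc([C:6]([C@@H](c2ccccc2)c2ccccn2)=[O:1])cc1.[FeH2:5]<-1<-2(<-[C-]#[O+])<-[NH:8](CC[P]2(C(C)C)C(C)C)CC[P:4]1(C(C)C)C(C)C`

Our organic partner is a ketone: O1 sits on C6, and C6 carries a fluorophenyl ring and a carbon bearing a phenyl ring and a pyridine ring. That ketone has no bond to the metal in the drawing; it stands as a separate molecule beside an iron complex. Here is the step, the reduction of this ketone by an iron pincer hydride: `Fc1ccc([C:6]([C@@H](c2ccccc2)c2ccccn2)=[O:1])cc1.[FeH2:5]<-1<-2(<-[C-]#[O+])<-[NH:8](CC[P]2(C(C)C)C(C)C)CC[P:4]1(C(C)C)C(C)C>>[FeH+:5]<-1<-2(<-[NH:8](CC[P:4]2(C(C)C)C(C)C)CC[P]1(C(C)C)C(C)C)<-[C-]#[O+].Fc1ccc([C@H:6]([C@@H](c2ccccc2)c2ccccn2)[O-:1])cc1`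

Behind both geometries and energies stands the neural network potential OrbMol v2. We first read what sits on the metal. In the starting complex Fe5 carries carbon monoxide and an amine pincer with two diisopropylphosphino arms. The pincer holds Fe5 through N8 and both phosphorus atoms, P4 among them, and ethylene chains link N8 to each phosphorus. Fe5 also carries H5a and H5b as hydrides, and N8 carries H8. In kind, the step is a hydride transfer from iron to a carbonyl carbon, which gives an ion pair. As drawn, C6-H5a forms, and Fe5-H5a breaks. In the end form, C6 carries O1, the former H5a, the fluorophenyl ring and the substituted carbon, and the drawing gives C6 a fixed configuration. Fe5 now bears a positive charge, and it keeps H5b, carbon monoxide and the pincer. The earlier and later steps of the cycle were not computed.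

The drawing leaves some matters open. How far has H5a travelled at the saddle point? Does H8 on N8 already reach toward O1 there? Where does O1 settle once it bears the negative charge? Does H5a part from Fe5 entirely?

We take the three points in order. At the start the two molecules lie together as one complex. C6-H5a comes to 1.66 Å at the saddle, and Fe5-H5a measures 1.68 Å at the saddle point. O1···H8 reads 2.01 Å at the saddle point, and N8-H8 stands at 1.03 Å in the transition state. O1-C6 measures 1.24 Å at the transition state. At the transition state Fe5-H5b is 1.53 Å. At the saddle point Fe5-N8 comes to 2.07 Å, and Fe5-P4 is 2.23 Å at the transition state. The step ends at an ion pair, in which O1 is held by H8 on N8. At the end H5a still bridges to Fe5, although the drawing gives no bond. Bond lengths at the start and the end are left out, as too few were checked.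

We turn now to the energies. The complex was taken as a singlet throughout. OrbMol v2 imitates ωB97M-V/def2-TZVPD, and a small network trained at that level on like steps corrected the electronic energies. Zero-point energy is not part of the electronic energies, while a hydrogen moves in this step. Barriers count from the starting form, as gas-phase electronic energy. The step has to cross a 6.4 kcal/mol barrier. Only one starting arrangement and conformer of the partners was followed. The second minimum sits 1.6 kcal/mol above the first, and we read an activation barrier of 4.8 kcal/mol for the way back.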